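What does this ring do when it gives up two hydrogens, and how do its bonds change on the way?

Let us start with the drawing: `COc1cccc([C:8]2=[CH:7][CH2:1]C[CH2:5]2)c1>>COc1cccc([C:8]2=[CH:5]C[CH:1]=[CH:7]2)c1.[H][H]`. C8 carries a phenyl ring with a methoxy group, and C8 is double-bonded to C7. C7 is joined to C1, and C8 is joined to C5. Both C1 and C5 are ring carbons with two hydrogens each, and one unlabelled methylene links them, so the ring has five members. H1 sits on C1 and H5 sits on C5.

The step drawn here, read from left to right, is a loss of dihydrogen from a five-membered ring (a 1,4-elimination across the ring).

Now compare the two sides of the arrow. H1-C1 breaks, C5-H5 breaks, and H1-H5 forms. C1-C7 rises to a double bond, C8-C5 rises to a double bond, and C7-C8 drops to a single bond.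

Before any number, let us hear what the structures suggested to somebody who had only those. From the structures alone one would expect both hydrogens to leave through a single cyclic transition state, with no intermediate on the way. The forecaster reasoned that the step would be strongly uphill, so the transition state should resemble the products and lie late. The forecaster expected H1-C1 to change before H1-H5. It reasoned that carbon-hydrogen cleavage would lead and that the H1-H5 bond would be completed afterward. The forecaster judged that loss of hydrogen from this ring would be demanding, and that the conjugation in the new diene would lower the barrier only somewhat.

Now let us walk along the path with the calculation, taking it slowly. Please note that unless something else is named, an energy here is an electronic energy at B3LYP-D3(BJ)/def2-SVP in the gas phase, and a barrier is counted from the minimum at the reactant end of the path. Note too that bond orders are Wiberg bond orders in the IAO basis.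

Keep your eye on H1 and H5, and on the carbons C1 and C5 that hold them: at 25% of the stretch of the path in which the bonds change the electronic energy at B3LYP-D3(BJ)/def2-SVP in the gas phase is 53.6 kcal/mol above the minimum at the reactant end of the path, with H1-H5 at 1.22 Å (bond order 0.21), H1-C1 at 1.42 Å (0.66), C5-H5 at 1.39 Å (0.67).

So where on the path does the transition state lie? The transition state lies at 41% of the stretch of the path in which the bonds change. The blind forecast that the transition state would be late does not hold: the three forming and breaking bonds have made 55% of their change in bond order at the transition state, on average: by that measure (under 40% early, over 60% late) it is central; where it lies on the way, in per cent of the stretch, is another measure.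

Do the two breaking bonds, H1-C1 and C5-H5, move in step? Along the path H1-C1 and C5-H5 change together. H1-C1 and C5-H5 are about equally far along at the transition state.

Turning to the two bonds at H1, H1-C1 reaches half of its change at 36% of the stretch of the path in which the bonds change, and H1-H5 reaches half of its change at 42% of that stretch. As to the sequence, the blind forecast that H1-C1 would change before H1-H5 along the path has the numbers leaning in its favour: they put H1-C1 ahead, though not by enough on every measure for a firm call.

The forecast that the path would run in one stage holds: the path has a single stage.

Look once more at H1-H5, H1-C1 and C5-H5: at 97% of the stretch of the path in which the bonds change the electronic energy at B3LYP-D3(BJ)/def2-SVP in the gas phase is 43.9 kcal/mol above the minimum at the reactant end of the path, with H1-H5 at 0.77 Å (bond order 0.92), H1-C1 at 2.17 Å (0.04), C5-H5 at 2.13 Å (0.05).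

The point at 97% of that stretch is not the path's end: its energy stands 11.7 kcal/mol above the minimum at the product end of the path. The calculation gives a reaction energy of 32.2 kcal/mol in electronic energy between the minima at the two ends of the path at B3LYP-D3(BJ)/def2-SVP in the gas phase.

And how high is the barrier that the path has to cross? One figure is a barrier in electronic energy above the minimum at the reactant end of the path at ωB97M-V/def2-TZVP//B3LYP-D3(BJ)/def2-SVP in the gas phase that comes to 64.5 kcal/mol. Beside it stands a barrier in electronic energy above the minimum at the reactant end of the path at B3LYP-D3(BJ)/def2-SVP in the gas phase that comes to 61.1 kcal/mol. The blind forecast of 60.0 kcal/mol for the barrier in electronic energy above the minimum at the reactant end of the path at B3LYP-D3(BJ)/def2-SVP in the gas phase came out 1.1 kcal/mol too low, which counts as a hit.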